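In `C[C@@:8]1(c2c(F)c(F)c(F)c(F)c2F)[CH:2]=[CH:1][O:7]1>>C/[C:8](c1c(F)c(F)c(F)c(F)c1F)=[CH:2]/[CH:1]=[O:7]`, O7-C8 breaks, O7-C1 rises to a double bond, C2-C8 rises to a double bond, and C1-C2 drops to a single bond. The step drawn here, read from left to right, is a four-electron ring opening of a 2H-oxete. The reactant is a four-membered ring of three carbons and one oxygen. Within that ring, O7 is bonded to C8 and to C1, and C1 is doubly bonded to C2, which is bonded to C8. C8 carries a methyl group and a pentafluorophenyl group. With O7 and C2 as its other partners, C8 bears four different substituents and is a stereocentre, drawn with a defined configuration. C1 and C2 each carry one hydrogen. The product is an open-chain unsaturated aldehyde and an isomer of the reactant, with C8, C2, C1 and O7 forming a chain of four atoms. C1 is the aldehyde carbon, and O7 is its carbonyl oxygen, bonded to no other atom. The product joins no pair of atoms that is unjoined in the reactant: its new bonding consists of the second bonds within O7-C1 and C2-C8. These two double bonds are linked through C1-C2, a conjugated arrangement. C8 is now a doubly bonded carbon with three substituents, namely the methyl group, the pentafluorophenyl group and C2, and it is no longer a stereocentre. Across C2-C8, the product is drawn with the methyl group trans to C1, which places the pentafluorophenyl group cis to C1. By reaction energy is meant the difference between the reactant and the product, each at its lowest located minimum; one set of geometries, optimised at B3LYP-D3(BJ)/def2-SVP, serves both levels; the comparison is of electronic energies in the gas phase. At B3LYP-D3(BJ)/def2-SVP this step's reaction energy is -29.2 kcal/mol; at B3LYP-D3(BJ)/def2-TZVP it is -31.1 kcal/mol: the reaction energy shifts by -1.9 kcal/mol. Over 319 counted steps of this class, shifts run from -1.8 kcal/mol to -0.1 kcal/mol in eight cases of ten, with a median of -0.9 kcal/mol; this step is among those counted and lies under that span. On a further step of the class, the reaction energy at B3LYP-D3(BJ)/def2-TZVP is estimated as the one at B3LYP-D3(BJ)/def2-SVP less 0.9 kcal/mol, allowing 0.9 kcal/mol, as far as that span reaches from the median; such a margin covers the move from one level to the other and says nothing of the error left at the second. Worked on this step, -29.2 kcal/mol less 0.9 kcal/mol makes -30.1 kcal/mol, against -31.1 kcal/mol at B3LYP-D3(BJ)/def2-TZVP, a gap of 1.0 kcal/mol, outside the margin.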